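`O=C(C(F)(F)F)[C:3](C(=O)C(F)(F)F)=[S+:9][O-:8].CS[CH:6]=[CH2:4]`

Which of the two new bonds gets going first when this ring closes, C3-C6 or O8-C4?

The step as drawn: `O=C(C(F)(F)F)[C:3](C(=O)C(F)(F)F)=[S+:9][O-:8].CS[CH:6]=[CH2:4]>>CS[C@H:6]1[C:3](C(=O)C(F)(F)F)(C(=O)C(F)(F)F)[S:9][O:8][CH2:4]1`.

As drawn, from left to right, this step is a 1,3-dipolar cycloaddition of a sulfine (a thiocarbonyl oxide) to an alkene.

Partner A is `O=C([C:3](=[S+:9][O-:8])C(=O)C(F)(F)F)C(F)(F)F`, which bears C3, O8 and S9, and partner B is `[CH2:4]=[CH:6]SC`, which bears C4 and C6.

Reading the structures: C3 carries two carbonyl groups, each capped by a trifluoromethyl group, and is double-bonded to S9. S9 has a formal plus charge and holds O8, which has a formal minus charge. In partner B, C6 bears the methylthio group and C4 is the methylene end. Two bonds form, C3-C6 and O8-C4, and the product has a five-membered ring of C3, S9, O8, C4 and C6. C3-S9 drops to a single bond, and so does C6-C4.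

Bond orders are Wiberg bond orders in the IAO basis and charges are IAO charges, at B3LYP-D3(BJ)/def2-SVP.

Open points: how far has each bond come at the saddle point, which partner gives electrons, what does the bending cost, and how high is the barrier?

The reacting atoms form a ring of five at the transition state, which is exo for the methylthio group. This saddle point has a single imaginary frequency of 341i cm-1. Its geometry has lengths of 2.96 Å for C3-C6 and 1.89 Å for O8-C4 at the transition state. For comparison, the product end of the path has a C3-C6 distance of 1.55 Å at the product end of the path and an O8-C4 distance of 1.42 Å.

Now the progress of each new bond. C3-C6 stands at 11% of its change in bond order at the transition state, and O8-C4 stands at 47% of its change in bond order. Back to the opening question: along the path O8-C4 changes before C3-C6. Which bond carries the motion across the saddle point? Of the stretching of the two forming bonds in the imaginary mode, O8-C4 makes up 90%. What shape does the whole path take? The path runs in two stages through a single transition state, with no minimum between them. Where does the saddle point lie between the two ends? This is an early transition state, and the two drawn double bonds there have a C3-S9 bond order of 1.16 at the transition state and a C6-C4 bond order of 1.41.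

Next, the direction of electron flow. For the frontier orbitals, the gap from the HOMO of partner B to the LUMO of partner A at B3LYP-D3(BJ)/def2-SVP, 1.1 eV, is smaller than the gap from the HOMO of partner A to the LUMO of partner B at B3LYP-D3(BJ)/def2-SVP, 8.6 eV. At the saddle point, partner B has given up 0.46 e of charge at the transition state. The methylene end goes from C4 with a charge of -0.31 e at the reactant end of the path to C4 with a charge of -0.16 e at the transition state.

Time for energies. What follows is enthalpy at ωB97M-V/def2-TZVP on geometries from B3LYP-D3(BJ)/def2-SVP in the gas phase, with each barrier counted from the complex of the two partners, wherever nothing else is named.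

What does it cost to bend each partner into shape? In the calculation, the electronic distortion energy of partner B at B3LYP-D3(BJ)/def2-SVP in the gas phase, 7.8 kcal/mol, is smaller than that of partner A, 12.2 kcal/mol. Against that cost stands an electronic interaction energy of -23.8 kcal/mol between the two distorted partners at the transition state at B3LYP-D3(BJ)/def2-SVP in the gas phase.

How high is the climb, then? The calculation gives a barrier of 21.1 kcal/mol at ωB97M-V/def2-TZVP//B3LYP-D3(BJ)/def2-SVP in the gas phase, in enthalpy, above the complex of the two partners. The path closes with a reaction energy of -32.9 kcal/mol at ωB97M-V/def2-TZVP//B3LYP-D3(BJ)/def2-SVP in the gas phase, in enthalpy, between the minima at the two ends of the path.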